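The nitrile sulfide `CC(=O)Oc1cccc([C:8]#[N+:7][S-:9])c1` carries its aryl ring on C8, and that ring holds an acetate ester in the meta position. As drawn, C8 is joined to N7 by a triple bond, N7 bears a formal positive charge, and S9, the terminal atom, bears a formal negative charge and no substituent. In the partner `CO[CH:3]=[CH2:2]`, methyl vinyl ether, the double bond joins C3, which bears the methoxy group and one hydrogen, to C2, a methylene end. Each molecule thus offers two ends that differ in what they bear, and two pairings of those ends can be drawn. In the first, `CC(=O)Oc1cccc([C:8]#[N+:7][S-:9])c1.CO[CH:3]=[CH2:2]>>CO[C@H:3]1[S:9][N:7]=[C:8](c2cccc(OC(C)=O)c2)[CH2:2]1`, C8-C2 forms and S9-C3 forms, giving `CO[C@@H]1CC(c2cccc(OC(C)=O)c2)=NS1`; this is the substituted carbon at sulfur path. In the second, `CC(=O)Oc1cccc([C:8]#[N+:7][S-:9])c1.CO[CH:3]=[CH2:2]>>CO[C@@H:3]1[C:8](c2cccc(OC(C)=O)c2)=[N:7][S:9][CH2:2]1`, C8-C3 forms and S9-C2 forms, giving `CO[C@H]1CSN=C1c1cccc(OC(C)=O)c1`; this is the substituted carbon at carbon path. Each product is a five-membered ring. Both products show a carbon-nitrogen double bond where the triple bond stood, and the two former alkene carbons are joined by a single bond.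

From the structures one would expect the methoxy group to push density onto C2. The forecaster reasoned that the enol ether would be the electron-rich partner and that the aryl nitrile sulfide would be the electron-poor one. It reasoned that the filled alkene orbital would meet the empty orbital of the dipole, and that the regiochemistry would depend on pairing the large coefficients at each end. In the forecaster's view C2 should be the nucleophilic end of the alkene, S9 should be the nucleophilic end of the dipole, and C8 should hold the empty orbital. The forecaster argued that the polarities would suit the pairing of C2 with C8 and C3 with S9. It argued that the other pairing would set C3 on C8 and C2 on S9, a mismatch that should raise the barrier. The forecaster thought that the methoxy group next to the aryl group on C8 would add repulsion on that path as well. The forecaster expected that the substituted carbon at sulfur path would have the lower barrier, and it guessed a figure for the gap between the two barriers.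

Unless something else is named, an energy here is an electronic energy at ωB97M-V/def2-TZVP on geometries from B3LYP-D3(BJ)/def2-SVP in the gas phase, and a barrier is counted from the separated molecules. The blind forecast that the substituted carbon at sulfur path would have the lower barrier holds: the barrier in electronic energy above the separated molecules at ωB97M-V/def2-TZVP//B3LYP-D3(BJ)/def2-SVP in the gas phase on the substituted carbon at carbon path, 12.2 kcal/mol, is higher than that on the substituted carbon at sulfur path, 9.5 kcal/mol. On the size of the gap, the blind forecast of 3.0 kcal/mol for the gap by which the substituted carbon at sulfur path would lie below the other, both barriers taken in electronic energy above the separated molecules at ωB97M-V/def2-TZVP//B3LYP-D3(BJ)/def2-SVP in the gas phase, came out 0.3 kcal/mol too large, which counts as a hit.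

Between the two transition states, the barrier in electronic energy above the separated molecules at ωB97M-V/def2-TZVP//B3LYP-D3(BJ)/def2-SVP in the gas phase of the substituted carbon at carbon path lies 2.7 kcal/mol above that of the substituted carbon at sulfur path. In the calculation, the substituted carbon at sulfur path is favoured over the substituted carbon at carbon path, of the paths computed. A second pair of barriers can be set beside these. The barrier in electronic energy above the separated molecules at B3LYP-D3(BJ)/def2-SVP in the gas phase on the substituted carbon at carbon path, 7.4 kcal/mol, is higher than that on the substituted carbon at sulfur path, 4.1 kcal/mol. Turning from the transition states to the products, the reaction energy in electronic energy between the separate, relaxed molecules of the two sides at ωB97M-V/def2-TZVP//B3LYP-D3(BJ)/def2-SVP in the gas phase on the substituted carbon at carbon path, -48.6 kcal/mol, is higher than that on the substituted carbon at sulfur path, -50.3 kcal/mol.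

What do the two transition states look like? Charges are IAO charges and bond orders are Wiberg bond orders in the IAO basis, at B3LYP-D3(BJ)/def2-SVP. On the first pairing, C8-C2 has covered 30% of the way to its product bond order at the transition state of the substituted carbon at sulfur path, and S9-C3 has covered 19% of the way to its product bond order. For the other pairing, C8-C3 has covered 34% of the way to its product bond order at the transition state of the substituted carbon at carbon path, and S9-C2 has covered 30% of the way to its product bond order. The transition state is early in both paths.

The charges come next, atom by atom. At the aryl-bearing carbon, the charge on C8 at the transition state of the substituted carbon at sulfur path, 0.10 e, and that at the transition state of the substituted carbon at carbon path, 0.09 e, are about the same. The alkene carbons carry -0.40 e on C2 at the transition state of the substituted carbon at sulfur path and 0.10 e on C3. On the other pairing they carry -0.34 e on C2 at the transition state of the substituted carbon at carbon path and 0.04 e on C3. At the terminal sulfur, the charge on S9 at the transition state of the substituted carbon at carbon path, 0.05 e, is more positive than that at the transition state of the substituted carbon at sulfur path, -0.04 e. Does the charge on S9 at the transition state go along with the barrier in this pair? In this pair the lower barrier in electronic energy above the separated molecules at ωB97M-V/def2-TZVP//B3LYP-D3(BJ)/def2-SVP in the gas phase goes with the more negative charge on S9 at the transition state.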